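Let me look at the step as drawn: `[OH:1]C/C=C/c1c(CO)c(c(C)c(o1)=O)OC.[C:8]([n+:4]1ccn(C)c1)(C)=O.[O-:3]C(C)=O>>c1(c(C)c(OC)c(CO)c(/C=C/C[O:1][C:8](=O)C)o1)=O.C(=O)(C)[OH:3].c1cn(C)c[n:4]1`. The forecaster pictured the acetyl methylimidazolium as an activated amide. The drawing shows an acyl transfer from an acyl imidazolium ion to an alcohol, with a carboxylate taking the proton.

I read the labels and commit to them. O1 is the hydroxyl oxygen of the chain with the double bond, and it carries H1. The other hydroxyl group of the substrate keeps its hydrogen. C8 is the acetyl carbon, bonded to N4 of the cationic ring. O3 is an oxygen of the acetate. O1-C8 and H1-O3 form. C8-N4 and O1-H1 break.

Now the height of the climb. The forecaster expected a tight ion pair in the gas phase. It reasoned that the acetate would lie close to the hydroxyl group and near the cationic ring. That attraction should stabilise the reactants considerably. The forecaster argued that reorganisation should cost some of that attraction. The acetate should avoid simply adding to the acyl carbon, and the alcohol should line up with that carbon. The forecaster judged the acyl carbon very electrophilic and the leaving group excellent. It reasoned that the charges would be neutralised and that the step should be strongly downhill. The forecaster concluded with one figure for the barrier.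

Next, the two new bonds. The forecaster reasoned that a bare alkoxide would be more basic than acetate in the gas phase. It reasoned that H1 should move substantially only once O1 was bonding to C8. The forecaster expected H1 to be mostly transferred to O3 at the saddle, with a short bond. It reasoned that the developing O1-C8 bond would make the hydroxyl much more acidic. The forecaster expected O1-C8 to be partly formed and long beside a normal ester single bond. It reasoned that the saddle point should lie early to middle on this exothermic step. The forecaster concluded with one length for each bond.

Now I turn to the calculation. OrbMol v2 (a neural network potential) yielded both geometries and energies. The potential approximates ωB97M-V/def2-TZVPD. Each electronic energy includes a correction from a small network trained on like steps at the potential's target DFT level. Counting starts at the path's first minimum, with gas-phase electronic energy; at the start of the path the molecules lie together as one complex.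

The step comes with a reaction energy of -10.8 kcal/mol from one end of the path to the other, the products staying together as one complex. The climb has a barrier that comes to 13.3 kcal/mol. The blind guess of 11.0 kcal/mol for the barrier proved 2.3 kcal/mol too low. A single conformer and arrangement of the partners was followed, and a lower one may exist.

I take the two bonds that break next. The reactant has a C8-N4 length of 1.46 Å at the start of the path and O1-H1 measuring 0.98 Å at the start of the path. The saddle point shows C8-N4 of length 1.54 Å at the saddle and O1-H1 measuring 1.24 Å at the saddle point. Wiberg bond orders stem from GFN2-xTB. For these two I note C8-N4 with a bond order of 0.79 in the transition structure and O1-H1 with a bond order of 0.34.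

Then the two bonds that form. I note O1-C8 with a bond order of 0.40 and H1-O3 with a bond order of 0.48. The product has an O1-C8 length of 1.36 Å at the path's end and H1-O3 measuring 0.99 Å in the path's last minimum.

Now the length at the acetyl carbon. The saddle point has O1-C8 at 1.85 Å. The forecast of 1.70 Å for O1-C8 was 0.15 Å too short.

Last comes the proton. The optimised structure shows H1-O3 measuring 1.17 Å in the transition structure. The forecast of 1.12 Å for H1-O3 came out 0.05 Å too short. The electronic energies hold no zero-point energy, while a hydrogen moves in this step. A hydrogen bond that is not drawn joins a hydroxyl hydrogen that stays on its atom to an oxygen (two bonds from O3) at all three points. At the end of this path the imidazole has left the carbon; a shallow tetrahedral adduct on the way is not ruled out at the reference level.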